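`C[C:2](C)=[CH:9]F.Clc1ccc([C:10](=[O:6])[O:5][OH:7])cc1>>C[C:2]1(C)[C@H:9](F)[O:7]1.Clc1ccc([C:10]([OH:6])=[O:5])cc1`

`C[C:2](C)=[CH:9]F.CC(C)[C:10](=[O:6])[O:5][OH:7]>>C[C:2]1(C)[C@@H:9](F)[O:7]1.CC(C)[C:10]([OH:6])=[O:5]`

The pair shown is made of two reactions of a single class: from left to right as drawn, an epoxidation of an alkene by a peracid (the Prilezhaev reaction) each time.

The single change between the two structures is the group on C10: a 4-chlorophenyl group in the 4-chlorophenyl member, an isopropyl group in the isopropyl member. The two epoxides are drawn as mirror images, but the hand is arbitrary: each reaction gives both enantiomers. The left-hand side of each member holds two molecules. One is an alkene, with two methyl groups on C2 and a fluorine and a hydrogen on C9. The other is a peracid, in which C10 bears O6 by a double bond and O5 by a single bond, O5 is bonded to O7, and O7 carries H7. The right-hand side of each member holds an epoxide, a three-membered ring of C2, C9 and O7, and a carboxylic acid.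

In both members, three new bonds appear on the right-hand side: C2-O7, C9-O7 and H7-O6. Two bonds are gone: O7-H7 and O7-O5. C2-C9 drops to a single bond, O5-C10 rises to a double bond, and C10-O6 drops to a single bond.

On each side, the changed group is bonded directly to C10, an atom whose bonds to O5 and O6 change. On the left-hand side, O5 stands between C10 and O7, and the group belongs to a separate molecule from C2 and C9. On the right-hand side, it stands on C10 of the carboxylic acid, a separate molecule from the epoxide.

The four reaction energies are electronic energies, computed at B3LYP-D3(BJ)/def2-SVP; for both members the reaction energy is taken between the separate, relaxed molecules of the two sides, right-hand side less left-hand side; lower means more negative or less positive, and a lower member is named only where the two differ by more than 1.0 kcal/mol; the structures of reactants and products were optimised once, in the gas phase, and both media use them.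

The 4-chlorophenyl member's reaction energy in the gas phase amounts to -56.3 kcal/mol, the isopropyl member's to -55.2 kcal/mol, so that the 4-chlorophenyl member lies 1.1 kcal/mol lower.

The reaction energies in a conductor-like polarizable continuum model of toluene are -58.0 kcal/mol (the 4-chlorophenyl member) and -56.7 kcal/mol (the isopropyl member): the 4-chlorophenyl member is lower in reaction energy by 1.3 kcal/mol.

Run the isopropyl member's reaction forwards and the 4-chlorophenyl member's backwards, on paper: the energy of that exchange is the isopropyl member's reaction energy less the 4-chlorophenyl member's.

Putting the conductor-like model of toluene in place of the gas phase shifts the 4-chlorophenyl member's reaction energy by -1.7 kcal/mol and the isopropyl member's by -1.5 kcal/mol; that takes the difference from +1.1 kcal/mol to +1.3 kcal/mol: a change of 0.2 kcal/mol.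

The count for this class covers 570 pairs built from 412 reactions: signs aside, the median is 1.5 kcal/mol for a reaction energy's shift and 0.2 kcal/mol for a difference's change, and 0.5 kcal/mol bounds the change in eight pairs out of ten; for the 314 pairs that can be ranked in the gas phase, the ranking in the conductor-like model of toluene is the same in 302, reversed in none and too close to call in 12; this pair was itself counted.

On a further pair from this class, take the difference as it stands in the gas phase and use that value in the conductor-like model of toluene: eight pairs out of ten stay within 0.5 kcal/mol; the ranking is kept in 302 of 314 ranked pairs; single reaction energies are shifted at least twice as much, 1.5 kcal/mol against 0.2 kcal/mol in the median; the accuracy of the continuum model is not what these counts test.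

In this pair the difference changes by 0.2 kcal/mol, within the rule's 0.5 kcal/mol; the 4-chlorophenyl member stays the lower member, in the gas phase and in the conductor-like model of toluene.

How often such an estimate holds was counted on some computed cases of the class; for further cases it may hold less often.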